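Student: If I look only at the two drawn structures, how high would I put this barrier, and how do the changing bonds look at the saddle point?

Tutor: Let us begin where a forecaster began who saw nothing but the structures. The forecaster thought of a conjugated ring of five atoms that would be folded into a ring of three atoms. The forecaster reasoned that the reactant would give up the stabilization of its cyclic conjugation and that the small unsaturated ring would be costly to build. It reasoned that the hydroxyl group on the ring nitrogen and the methyl group on the neighbouring carbon could not offset that cost. From such an unfavourable balance the forecaster inferred that the saddle point should lie close to the product. The new carbon-carbon bond was expected to be substantially made there, and the bond from nitrogen to carbon was expected to be stretched well beyond its length in the ring. The forecaster expected the barrier to lie above the reaction energy, and it thought of the range seen for ring contractions of such heterocycles.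

Now read the structures yourself. The reactant is `C[c:5]1[cH:3][n:1][cH:6][n:8]1O` and the product is `C/[C:5]([CH:3]1[N:1]=[CH:6]1)=[N:8]\O`. In the reactant, C3 and C6 are the two ring carbons on either side of N1, and N8 carries the hydroxyl group. N8-C6 breaks, which opens the ring of five. C6-C3 forms, so that C3, N1 and C6 make up the ring of three. C5 keeps its methyl group and stays joined to both C3 and N8. The reacting atoms form a ring of four atoms at the transition state.

What does the geometry look like there? The calculation gives C6-C3 at 1.84 Å and N8-C6 at 2.06 Å at the transition state. For scale, the breaking bond starts from an N8-C6 distance of 1.37 Å at the reactant end of the path, and the new bond ends at a C6-C3 distance of 1.45 Å at the product end of the path. The saddle point has a single imaginary frequency of 680i cm-1, and of the stretching of the two forming and breaking bonds in the imaginary mode, C6-C3 makes up 92%.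

How far has each bond come? A word on terms: by bond order is meant the Wiberg bond order in the IAO basis, by charge the IAO charge, at B3LYP-D3(BJ)/def2-SVP. The calculation finds that N8-C6 stands at 70% of its change in bond order at the transition state, while C6-C3 stands at 46% of its change in bond order. As for the sequence, along the path N8-C6 changes before C6-C3, and the path has a single stage. The charges tell where the electrons of the breaking bond go: the calculation puts 0.08 e on N8 at the reactant end of the path and -0.13 e on N8 at the transition state. On the other end of that bond it puts 0.02 e on C6 at the reactant end of the path and 0.12 e on C6 at the transition state.

Only now do we need energies, and a convention for them: what follows is electronic energy at ωB97M-V/def2-TZVP on geometries from B3LYP-D3(BJ)/def2-SVP in the gas phase wherever nothing else is named, with each barrier counted from the minimum at the reactant end of the path. The calculation gives a reaction energy of 49.3 kcal/mol in electronic energy between the minima at the two ends of the path at ωB97M-V/def2-TZVP//B3LYP-D3(BJ)/def2-SVP in the gas phase. For the climb, on this one geometry the barrier in electronic energy above the minimum at the reactant end of the path in the gas phase comes to 99.1 kcal/mol at B3LYP-D3(BJ)/def2-SVP, 98.5 kcal/mol at M06-2X/def2-TZVP and 97.1 kcal/mol at ωB97M-V/def2-TZVP.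

That leaves the forecast to be taken item by item. On the forming bond: the blind forecast of 1.85 Å for C6-C3 at the transition state came out 0.01 Å too long, which counts as a hit. On the breaking bond: the forecast of 1.95 Å for N8-C6 came out 0.11 Å too short, which counts as a hit. On the place of the saddle point along the path: the blind forecast that the transition state would be late does not hold: the saddle point is central. On the height of the barrier: the blind forecast of 60.0 kcal/mol for the barrier in electronic energy above the minimum at the reactant end of the path at ωB97M-V/def2-TZVP//B3LYP-D3(BJ)/def2-SVP in the gas phase came out 37.1 kcal/mol too low.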